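`C[C:1]#[N+:5][O-:2].CN(C)[C:7]#[N:9]`

Two bonds have to be made, C1-N9 and O2-C7, in `C[C:1]#[N+:5][O-:2].CN(C)[C:7]#[N:9]>>CN(C)[c:7]1[o:2][n:5][c:1](C)[n:9]1`. Reading the two sides, the nitrile carbon C7 ends up joined to O2 and the nitrile nitrogen N9 ends up joined to C1, so a five-membered ring closes through C1, N5, O2, C7 and N9. Nothing has to be broken outright: C1-N5 and N9-C7 are triple bonds on the left and sit in the ring on the right. The methyl group stays on C1 and the dimethylamino group stays on C7. The formal charges on N5 and O2 on the left are gone on the right.

The step drawn here, read from left to right, is a 1,3-dipolar cycloaddition of a nitrile oxide to a nitrile.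

Someone planning to run this wants plain answers. How high is the climb to the saddle point? Which of the several numbers quoted for that one saddle point belongs to which kind of energy? How far does the number move with the method, and with the medium around the molecules?

The level is ωB97M-V/def2-TZVP//B3LYP-D3(BJ)/def2-SVP in the gas phase and the energies are given in electronic energy, unless something else is named; a barrier is counted from the separated molecules. For this pair of molecules the calculation arrives at a barrier in electronic energy above the separated molecules at ωB97M-V/def2-TZVP//B3LYP-D3(BJ)/def2-SVP in the gas phase that comes to 12.1 kcal/mol. That is the bare electronic figure. Next in line is a barrier in electronic energy with zero-point energy above the separated molecules at ωB97M-V/def2-TZVP//B3LYP-D3(BJ)/def2-SVP in the gas phase that comes to 13.0 kcal/mol. The enthalpy of activation is the difference in heat content between the saddle point and the separated molecules, with the zero-point and thermal vibrational terms included. This step comes out with a barrier in enthalpy above the separated molecules at ωB97M-V/def2-TZVP//B3LYP-D3(BJ)/def2-SVP in the gas phase that comes to 12.3 kcal/mol. Free energy comes after that, and here the pair stands at a barrier in free energy (harmonic, 1 atm) above the separated molecules at ωB97M-V/def2-TZVP//B3LYP-D3(BJ)/def2-SVP in the gas phase that comes to 24.4 kcal/mol. Changing how the low modes are handled gives a barrier in free energy (low modes after Grimme, 1 atm) above the separated molecules at ωB97M-V/def2-TZVP//B3LYP-D3(BJ)/def2-SVP in the gas phase that comes to 25.0 kcal/mol. Changing the standard state gives a barrier in free energy (harmonic, 1 M) above the separated molecules at ωB97M-V/def2-TZVP//B3LYP-D3(BJ)/def2-SVP in the gas phase that comes to 22.5 kcal/mol. Both changes at once give a barrier in free energy (low modes after Grimme, 1 M) above the separated molecules at ωB97M-V/def2-TZVP//B3LYP-D3(BJ)/def2-SVP in the gas phase that comes to 23.1 kcal/mol.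

Now hold the geometries still and change only the method used for the energy. The barrier in electronic energy above the separated molecules in the gas phase, always with the saddle point and the minima on both sides as optimised at B3LYP-D3(BJ)/def2-SVP, comes to 9.8 kcal/mol at B3LYP-D3(BJ)/def2-SVP, 8.2 kcal/mol at B3LYP-D3(BJ)/6-31G(d), 13.2 kcal/mol at M06-2X/6-311+G(d,p), 10.4 kcal/mol at PBE0-D3(BJ)/def2-SVP and 12.1 kcal/mol at ωB97M-V/def2-TZVP. Each of the other methods can then be set against the geometry's own level, one at a time. Going from B3LYP-D3(BJ)/def2-SVP to B3LYP-D3(BJ)/6-31G(d)//B3LYP-D3(BJ)/def2-SVP, in electronic energy in the gas phase, lowers the barrier, counted from the separated molecules, by 1.6 kcal/mol. In the next comparison, going from B3LYP-D3(BJ)/def2-SVP to M06-2X/6-311+G(d,p)//B3LYP-D3(BJ)/def2-SVP, in electronic energy in the gas phase, raises the barrier, counted from the separated molecules, by 3.4 kcal/mol. In the third, going from B3LYP-D3(BJ)/def2-SVP to PBE0-D3(BJ)/def2-SVP//B3LYP-D3(BJ)/def2-SVP, in electronic energy in the gas phase, moves the barrier, counted from the separated molecules, by 0.6 kcal/mol, which counts as about the same.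

Two continuum models, each for two solvents, come last. Going from the gas phase to a conductor-like polarizable continuum model of acetonitrile at B3LYP-D3(BJ)/def2-SVP, in electronic energy, raises the barrier, counted from the separated molecules, by 5.3 kcal/mol. Changing the model for the same solvent, going from the gas phase to the SMD (solvation model based on density) continuum model of acetonitrile at B3LYP-D3(BJ)/def2-SVP, in electronic energy, raises the barrier, counted from the separated molecules, by 5.8 kcal/mol. Changing the solvent, going from the gas phase to a conductor-like polarizable continuum model of toluene at B3LYP-D3(BJ)/def2-SVP, in electronic energy, raises the barrier, counted from the separated molecules, by 2.8 kcal/mol. Changing the model once more, going from the gas phase to the SMD (solvation model based on density) continuum model of toluene at B3LYP-D3(BJ)/def2-SVP, in electronic energy, raises the barrier, counted from the separated molecules, by 4.0 kcal/mol.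

That leaves the question of where the step leads. The step has a reaction energy of -53.3 kcal/mol in electronic energy between the minima at the two ends of the path at B3LYP-D3(BJ)/def2-SVP in the gas phase. The same step has a reaction energy of -59.9 kcal/mol in electronic energy between the minima at the two ends of the path at ωB97M-V/def2-TZVP//B3LYP-D3(BJ)/def2-SVP in the gas phase.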